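Read as drawn, `COC(=O)[C:7](C#N)=[N+:3]=[N-:6]` carries an ester group and a cyano group on C7, the carbon that also bears the chain of N3 and N6. The second molecule, `N#C[C:2]#[C:4]C#N`, has the triple bond C2-C4 with one cyano group on each of its two carbons. In `COC(=O)[C@:7]1(C#N)[N:3]=[N:6][C:4](C#N)=[C:2]1C#N`, C7-C2 and N6-C4 are new bonds and C7-N3 drops to a single bond. C2-C4 is now a double bond, and C7, N3, N6, C4 and C2 make up a five-membered ring, with the ester and cyano groups both still on C7.

At the saddle point the reacting atoms form a ring of five atoms. That saddle point and the minima on both sides were optimised at B3LYP-D3(BJ)/def2-SVP, and every other level here is a single point on those geometries. How high is the barrier at each level? What does each level give for the reaction energy? And how far does each barrier lie from the one at the geometry's own level?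

Unless something else is named, an energy here is an electronic energy at B3LYP-D3(BJ)/def2-SVP in the gas phase, and a barrier is counted from the separated molecules. For the climb to the saddle point, the geometry's own level gives a 17.3 kcal/mol barrier in electronic energy above the separated molecules at B3LYP-D3(BJ)/def2-SVP in the gas phase. A level that differs from it in the basis set alone gives a 15.8 kcal/mol barrier in electronic energy above the separated molecules at B3LYP-D3(BJ)/6-31G(d)//B3LYP-D3(BJ)/def2-SVP in the gas phase. Another method on the basis set of the geometry's own level gives a 16.4 kcal/mol barrier in electronic energy above the separated molecules at PBE0-D3(BJ)/def2-SVP//B3LYP-D3(BJ)/def2-SVP in the gas phase. A level that differs in both method and basis set gives a 20.3 kcal/mol barrier in electronic energy above the separated molecules at ωB97M-V/def2-TZVP//B3LYP-D3(BJ)/def2-SVP in the gas phase.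

Now the reaction energies, in the same order of levels. The geometry's own level has a -29.3 kcal/mol reaction energy in electronic energy between the separate, relaxed molecules of the two sides at B3LYP-D3(BJ)/def2-SVP in the gas phase. The change of basis set brings a -32.8 kcal/mol reaction energy in electronic energy between the separate, relaxed molecules of the two sides at B3LYP-D3(BJ)/6-31G(d)//B3LYP-D3(BJ)/def2-SVP in the gas phase. The change of method brings a -37.5 kcal/mol reaction energy in electronic energy between the separate, relaxed molecules of the two sides at PBE0-D3(BJ)/def2-SVP//B3LYP-D3(BJ)/def2-SVP in the gas phase. The remaining level brings a -36.2 kcal/mol reaction energy in electronic energy between the separate, relaxed molecules of the two sides at ωB97M-V/def2-TZVP//B3LYP-D3(BJ)/def2-SVP in the gas phase.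

The barriers can then be set against the geometry's own level, one at a time. For the basis set, going from B3LYP-D3(BJ)/def2-SVP to B3LYP-D3(BJ)/6-31G(d)//B3LYP-D3(BJ)/def2-SVP, in electronic energy in the gas phase, lowers the barrier, counted from the separated molecules, by 1.5 kcal/mol. With the basis set unchanged, going from B3LYP-D3(BJ)/def2-SVP to PBE0-D3(BJ)/def2-SVP//B3LYP-D3(BJ)/def2-SVP, in electronic energy in the gas phase, moves the barrier, counted from the separated molecules, by 0.9 kcal/mol, which counts as about the same. For the level that differs in both respects, going from B3LYP-D3(BJ)/def2-SVP to ωB97M-V/def2-TZVP//B3LYP-D3(BJ)/def2-SVP, in electronic energy in the gas phase, raises the barrier, counted from the separated molecules, by 3.0 kcal/mol.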